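How far does the barrier of this step shift between two kinds of calculation on the same geometries, and what should I allow for on a next step of its class?

Let us take it patiently, from the drawing: `[NH:6]=[CH2:2].CC[CH:5]([NH2:7])[CH2:9]C>>[H]/[N:7]=[CH:5]/CC.C[CH2:9][CH2:2][NH2:6]`. By its class are meant the steps of two public data sets, computed anew, that share its pattern of bonds formed, broken and changed in order between the same elements.

Start with what sits on and next to the reacting atoms. The small molecule is methanimine. Its carbon, C2, bears two hydrogens and a double bond to N6, and N6 bears one hydrogen. The other molecule is an open-chain amine. Its central carbon, C5, carries one hydrogen, the amino nitrogen N7 and two ethyl groups. C9 is the methylene carbon of one of those ethyl groups, with a methyl group as its other neighbour. The second ethyl group stays on C5 throughout. N7 bears two hydrogens, and H7 is one of them. No atom in either molecule carries a formal charge, and neither molecule has a ring.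

Now read across the arrow. Two bonds form and two break. C9-C5 breaks and C2-C9 forms, which places an ethyl group, C9 with its methyl group, on C2. H7-N7 breaks and N6-H7 forms. In the same step C2-N6 drops to a single bond and C5-N7 rises to a double bond. At the saddle point the reacting atoms form a ring of six atoms, running C2, N6, H7, N7, C5, C9 and back to C2.

Two new molecules result. One is an imine, in which C5 now bears one hydrogen and one ethyl group, and N7 keeps one hydrogen. The other is an amine, in which N6 now bears two hydrogens, the former H7 among them.

Gas phase, electronic energies, barriers from the separated molecules; the geometries come from B3LYP-D3(BJ)/def2-SVP. +2.8 kcal/mol: by so much this step's barrier moves from M06-2X/def2-TZVP, 68.8 kcal/mol, to ωB97M-V/def2-TZVP, 71.6 kcal/mol. Among the 88 steps of its class computed alike the median move is +1.9 kcal/mol; between +0.4 kcal/mol and +2.6 kcal/mol lie eight of ten: this step lies over the upper end of that span. What to allow for on a next step of this class computed alike: 1.5 kcal/mol around the barrier at M06-2X/def2-TZVP with the class's median added, as in eight of ten or more of these steps. This step's own sum, 70.7 kcal/mol, misses its barrier at ωB97M-V/def2-TZVP by 0.9 kcal/mol: within the allowance; the allowance is the longer of the span's two sides, so a step beyond the span's nearer end can still lie within the allowance; taken as it is, the barrier at M06-2X/def2-TZVP misses that at ωB97M-V/def2-TZVP by 2.8 kcal/mol; this step is itself among the 88 steps counted.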